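`O=[N+]([O-])c1ccc([C:1]#[N+:6][CH2-:7])cc1.C1CC1[C:2]#[CH:3]`

The bonds to be made are C1-C2 and C7-C3, in the reaction `O=[N+]([O-])c1ccc([C:1]#[N+:6][CH2-:7])cc1.C1CC1[C:2]#[CH:3]>>O=[N+]([O-])c1ccc([C:1]2=[N:6][CH2:7][CH:3]=[C:2]2C2CC2)cc1`. The step drawn here, read from left to right, is a 1,3-dipolar cycloaddition of a nitrile ylide to an alkyne.

What is the molecule that carries C1 and C7? It is the nitrile ylide `[CH2-:7][N+:6]#[C:1]c1ccc([N+](=O)[O-])cc1`. C1 is joined by a triple bond to N6, which bears a formal positive charge. N6 is joined to C7, a methylene end with a formal negative charge. C1 also bears a benzene ring with a nitro group para to C1.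

What is its partner? It is the alkyne `[CH:3]#[C:2]C1CC1`, with a triple bond between C2 and C3. C2 bears a cyclopropyl group, and C3 is the terminal carbon, with one hydrogen.

What stands on the product side? There is one molecule, `O=[N+]([O-])c1ccc([C:1]2=[N:6][CH2:7][CH:3]=[C:2]2C2CC2)cc1`, built around a five-membered ring that runs C1, N6, C7, C3, C2 and back to C1.

What is gone from the left side? No pair of atoms loses its bond altogether. The triple bond between C1 and N6 is drawn as a double bond in the product, and the triple bond C2-C3 is also drawn as a double bond there. The formal charges on N6 and C7 are gone.

Which end of the alkyne is bonded to which end of the ylide? C1, with its nitrophenyl group, is bonded to C2, with its cyclopropyl group. These two groups stand on neighbouring ring atoms. The methylene carbon C7 is bonded to the terminal carbon C3.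

The geometries come from B3LYP-D3(BJ)/def2-SVP and stay the same at both levels; all energies are electronic energies in the gas phase; each reaction energy is taken between the separate, relaxed molecules of the two sides. For this step the calculation gives a reaction energy of -92.4 kcal/mol at B3LYP-D3(BJ)/def2-SVP and of -96.7 kcal/mol at ωB97M-V/def2-TZVP: a shift of -4.3 kcal/mol. For this class (296 counted steps), the shift has a median of -2.9 kcal/mol, eight of ten from -4.5 kcal/mol to -2.2 kcal/mol; this step is among those counted and lies inside that span. With a further step of this class in hand, take 2.9 kcal/mol off the value at B3LYP-D3(BJ)/def2-SVP, and the result estimates that step's reaction energy at ωB97M-V/def2-TZVP, with a margin of 1.6 kcal/mol, that span's farthest reach from its median; such a margin covers the move from one level to the other and says nothing of the error left at the second. For this step the rule yields -92.4 kcal/mol less 2.9 kcal/mol, that is -95.3 kcal/mol, against -96.7 kcal/mol at ωB97M-V/def2-TZVP; the difference, 1.4 kcal/mol, is inside the margin.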